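`CC(C)[C:2]#[N+:6][O-:5].C/[CH:3]=[CH:7]/C(F)(F)F>>CC(C)[C:2]1=[N:6][O:5][C@H:3](C)[C@H:7]1C(F)(F)F`

`CC(C)[C:2]#[N+:6][O-:5].C/[CH:3]=[CH:7]/C=O>>CC(C)[C:2]1=[N:6][O:5][C@@H:3](C)[C@@H:7]1C=O`

Taken from left to right as drawn, the one reaction is a 1,3-dipolar cycloaddition of a nitrile oxide to an alkene and so is the other.

A single change separates the two structures: the group on C7 is a trifluoromethyl group in the trifluoromethyl member and a formyl group in the formyl member. On the left-hand side of each reaction stand two separate molecules. One is the same in both: a nitrile oxide in which C2 bears an isopropyl group and is triply bonded to N6, with N6 formally positive and O5 formally negative. The other is an alkene with the double bond C7-C3, a methyl group on C3 and the varied group on C7. On the right-hand side of each reaction stands one molecule with a ring of five atoms: C2, N6, O5, C3 and C7. Two bonds of that ring are absent from the left-hand side: C2-C7 and O5-C3. No bond is gone outright: C7-C3 drops to a single bond, C2-N6 is a double bond on the right-hand side, and the formal charges on N6 and O5 are gone. The varied group stands directly on C7, an atom whose bonds change: on the left-hand side C7 belongs to the double bond, and on the right-hand side it is a ring carbon joined to C2 by a new bond.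

The structures of reactants and products were optimised once, at B3LYP-D3(BJ)/def2-SVP, and both levels use them; lower means further towards the negative; at 1.0 kcal/mol or less apart, two reaction energies are too close to call; a reaction energy is, for both members, the difference between the separate, relaxed molecules of the two sides, left-hand side subtracted from right-hand side; neither the kind of energy nor the medium changes: each number is an electronic reaction energy in the gas phase.

The reaction energies at M06-2X/def2-TZVP are -46.0 kcal/mol (the trifluoromethyl member) and -40.9 kcal/mol (the formyl member); the two differ by 5.1 kcal/mol, with the trifluoromethyl member the lower.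

For the reaction energy at ωB97M-V/def2-TZVP the calculation returns -49.9 kcal/mol for the trifluoromethyl member and -44.9 kcal/mol for the formyl member: a difference of 5.0 kcal/mol, and the trifluoromethyl member lies lower.

On paper, the formyl member's reaction forwards and the trifluoromethyl member's backwards add up to an exchange, whose energy is the formyl member's reaction energy less the trifluoromethyl member's.

The step from M06-2X/def2-TZVP to ωB97M-V/def2-TZVP changes the reaction energy of the trifluoromethyl member by -3.9 kcal/mol and that of the formyl member by -4.0 kcal/mol; the difference reads +5.1 kcal/mol at M06-2X/def2-TZVP and +5.0 kcal/mol at ωB97M-V/def2-TZVP and so changes by 0.1 kcal/mol.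

For this class the count runs over 865 pairs, which draw on 961 reactions: a reaction energy shifts by 4.3 kcal/mol in the median, a difference by 0.3 kcal/mol (sizes only); eight in ten differences change by 0.7 kcal/mol at most; a lower member can be named at M06-2X/def2-TZVP in 595 pairs: at ωB97M-V/def2-TZVP the same member is lower in 561, the other in none, and the call is too close in 34; that count includes this pair.

Given a further pair from this class, take the difference as it stands at M06-2X/def2-TZVP and use that value at ωB97M-V/def2-TZVP: eight pairs out of ten stay within 0.7 kcal/mol; in 561 of the 595 ranked pairs the lower member stays the same; the 0.3 kcal/mol of a difference compares with 4.3 kcal/mol for a reaction energy on its own: at least double; the 0.7 kcal/mol reflects how the differences scatter, not how accurate either level is.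

This pair's own difference changes by 0.1 kcal/mol between the two settings, within the rule's 0.7 kcal/mol; the ranking is the same both times: the trifluoromethyl member lies lower at M06-2X/def2-TZVP and at ωB97M-V/def2-TZVP.

How often such an estimate holds was counted on some computed cases of the class; for further cases it may hold less often.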